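`O=[C:9]1[CH2:8][C@H:6](c2ccc(Br)cc2)[O:4]1`

A: The bromophenyl ring sits on C6. C6 is also bonded to the ring oxygen O4 and to the methylene C8, and C9 is the carbonyl carbon that joins C8 to O4. The ring in `O=[C:9]1[CH2:8][C@H:6](c2ccc(Br)cc2)[O:4]1` has four members.

B: And what has to happen to that ring on the way to `O=C=O` and `C=Cc1ccc(Br)cc1`?

A: C8-C9 breaks, and so does C6-O4. C8-C6 rises to a double bond, and O4-C9 rises to a double bond in carbon dioxide.

B: Then no bond forms between atoms that start apart. Which of the two breaking bonds would one pick to go first, from the drawing alone?

A: The forecaster reasoned that the aryl ring on C6 would stabilize positive charge or radical character at that carbon. Breaking C6-O4 should therefore give a benzylic center, and the oxygen should take up electron density as a carboxylate-like fragment. The forecaster thought that breaking C8-C9 would put charge on an unstabilized methylene and on a carbonyl carbon, which would be far worse. So C6-O4 was expected to lengthen ahead of C8-C9.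

B: Where would that put the transition state, and how many stages would one look for?

A: The transition state should sit around the middle of the path, with one bond mostly broken and the other barely started. The path should have a single transition state and a continuous descent to products, with no intermediate on the way.

B: And the height of the barrier?

A: The forecaster reasoned that the aryl group would lower the barrier relative to an unsubstituted lactone. It concluded that the fragmentation would be thermally accessible but not facile.

B: Let us turn to the calculation. How are its energies and bond orders counted?

A: Unless something else is named, an energy here is an electronic energy at B3LYP-D3(BJ)/def2-SVP in the gas phase, and a barrier is counted from the minimum at the reactant end of the path. Bond orders are Wiberg bond orders in the IAO basis.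

B: Take a point on the climb. Where do the two ring bonds stand there?

A: At 24% of the stretch of the path in which the bonds change the electronic energy at B3LYP-D3(BJ)/def2-SVP in the gas phase is 19.9 kcal/mol above the minimum at the reactant end of the path, with C8-C9 at 1.53 Å (bond order 0.91), C6-O4 at 1.91 Å (0.62).

B: How high is the top of the path?

A: The calculation gives a 32.0 kcal/mol barrier in electronic energy above the minimum at the reactant end of the path at B3LYP-D3(BJ)/def2-SVP in the gas phase. Beside it stands a 39.2 kcal/mol barrier in electronic energy above the minimum at the reactant end of the path at ωB97M-V/def2-TZVP//B3LYP-D3(BJ)/def2-SVP in the gas phase. The blind forecast of 32.0 kcal/mol for the barrier in electronic energy above the minimum at the reactant end of the path at B3LYP-D3(BJ)/def2-SVP in the gas phase is exactly the calculated value and counts as a hit.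

B: Where does that top lie along the path?

A: The transition state comes at 56% of the stretch of the path in which the bonds change. On its position, the blind forecast that the transition state would be central holds: judged by how far the bond changes have come, the transition state is central.

B: Do C6-O4 and C8-C9 change together or one after the other?

A: At the transition state, C6-O4 is further along than C8-C9. C6-O4 reaches half of its change at 39% of the stretch of the path in which the bonds change, and C8-C9 reaches half of its change at 64% of that stretch. The blind forecast that C6-O4 would change before C8-C9 along the path holds: along the path C6-O4 changes before C8-C9.

B: Close to the product end, what is left of the two bonds?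

A: At 97% of the stretch of the path in which the bonds change the electronic energy at B3LYP-D3(BJ)/def2-SVP in the gas phase is 5.7 kcal/mol above the minimum at the reactant end of the path, with C8-C9 at 2.22 Å (bond order 0.10), C6-O4 at 2.46 Å (0.02).

B: And the shape of the whole path?

A: For the path from end to end, the blind forecast that the path would run in one stage holds: the path has a single stage.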